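`O=[C:9]=[C:4](Cl)Cl.Fc1cccc(C[C:1]#[CH:8])c1`

Two bonds have to be made, C4-C1 and C9-C8, and neither reaction breaks a bond outright: `O=[C:9]=[C:4](Cl)Cl.Fc1cccc(C[C:1]#[CH:8])c1>>O=[C:9]1[C:4](Cl)(Cl)[C:1](Cc2cccc(F)c2)=[CH:8]1`. As drawn, C4-C9 drops to a single bond, while the triple bond C8-C1 becomes a double bond. The product `O=[C:9]1[CH:8]=[C:1](Cc2cccc(F)c2)[C:4]1(Cl)Cl` contains a four-membered ring. The same reacting atoms appear in a second reaction, where `[CH:8]#[C:1]Cc1ccccc1Cl` takes the place of `[CH:8]#[C:1]Cc1cccc(F)c1` and `O=[C:9]=[C:4](Cl)Cl` stays as it is. The one change lies in the aryl group: the 3-fluorophenyl member carries fluorine on the ring, and the 2-chlorophenyl member carries chlorine on the ring. This halogen stands on neither an atom that gains a bond nor a neighbour of one. A methylene group separates the aryl ring from C1, and C8 is the terminal alkyne carbon. What does the exchange of the aryl group do to the barrier? What does it do to the two new bonds at the transition state, and to the end of the path? The level is ωB97M-V/def2-TZVP//B3LYP-D3(BJ)/def2-SVP in the gas phase, the energies are given in electronic energy and a barrier is counted from the complex of the two partners, unless something else is named. Between the two members, going from the 2-chlorophenyl member to the 3-fluorophenyl member raises the barrier in electronic energy above the complex of the two partners at ωB97M-V/def2-TZVP//B3LYP-D3(BJ)/def2-SVP in the gas phase by 1.6 kcal/mol, from 19.1 kcal/mol to 20.7 kcal/mol. The methylene group that carries the aryl ring stands on C1. The next bond to ask about is C4-C1, and then C9-C8. How long is each at the saddle point? C4-C1 at the transition state of the 2-chlorophenyl member, 2.83 Å, is longer than C9-C8, 1.79 Å, and C4-C1 at the transition state of the 3-fluorophenyl member, 2.82 Å, is longer than C9-C8, 1.79 Å. For the progress of these bonds, charges are IAO charges and bond orders are Wiberg bond orders in the IAO basis, at B3LYP-D3(BJ)/def2-SVP. Which of the two new bonds has come further in each member? At the transition state of the 2-chlorophenyl member, C4-C1 is less advanced than C9-C8, and at the transition state of the 3-fluorophenyl member, C4-C1 is less advanced than C9-C8. Along the path, the transition state is early in both members. Set side by side, the two members are about the same in the C4-C1 distance, the C9-C8 distance, the charge on C4, the charge on C9, the charge on C8 and the charge on C1, all at the transition state. Where does the step end? The reaction energy in electronic energy between the minima at the two ends of the path at ωB97M-V/def2-TZVP//B3LYP-D3(BJ)/def2-SVP in the gas phase for the 2-chlorophenyl member, -52.3 kcal/mol, is lower than that for the 3-fluorophenyl member, -50.7 kcal/mol. The geometry optimisation's own energies give a 15.2 kcal/mol barrier in electronic energy above the complex of the two partners at B3LYP-D3(BJ)/def2-SVP in the gas phase for the 2-chlorophenyl member and a 16.6 kcal/mol barrier in electronic energy above the complex of the two partners at B3LYP-D3(BJ)/def2-SVP in the gas phase for the 3-fluorophenyl member.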